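`C[Si](C)(C)[N:9]=[N+:5]=[N-:3].C/[CH:7]=[CH:1]/C>>C[Si](C)(C)[N:9]1[N:5]=[N:3][C@H:1](C)[C@H:7]1C`

`C[Si](C)(C)[N:9]=[N+:5]=[N-:3].C/[CH:1]=[CH:7]/[N+](=O)[O-]>>C[Si](C)(C)[N:9]1[N:5]=[N:3][C@H:1](C)[C@H:7]1[N+](=O)[O-]`

Read from left to right, both reactions drawn here are of one class: each is a 1,3-dipolar cycloaddition of an azide to an alkene.

One swap separates the two: the group on C7 is a methyl group in the methyl member and a nitro group in the nitro member. The rest of the alkene is alike: C1 carries a methyl group and a hydrogen in both, C7 carries a hydrogen beside the varied group, and the two substituents are drawn trans across C7-C1. The azide is the same molecule in both, trimethylsilyl azide: a silicon with three methyl groups, bonded to N9 of the chain N9, N5, N3, with a formal plus charge on N5 and a formal minus charge on N3. Two bonds form in each reaction, N9-C7 and N3-C1, and no bond breaks outright as drawn. C7-C1 drops to a single bond, and N9-N5 drops to a single bond. The varied group sits directly on C7, an atom that gains a bond, and that bond goes to the silyl-bearing N9. Each product is a five-membered ring running N9, N5, N3, C1, C7 and back to N9, with a double bond between N5 and N3. The silyl group stays on N9, C1 keeps its methyl group and C7 keeps the varied group, so the methyl member gives a dimethyl triazoline and the nitro member a methyl nitro triazoline.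

No lower barrier is named where the two lie within 1.0 kcal/mol; both kinds of energy rest on the geometries computed at B3LYP-D3(BJ)/def2-SVP, and the harmonic frequencies are computed there too; the barriers are told at B3LYP-D3(BJ)/def2-SVP, in the gas phase, all of them; the two barriers have one kind of zero: the separated molecules; 298.15 K and 1 atm, ideal gas, are the conditions of the free energies; the free energy, unlike the electronic energy, counts that two separate molecules give up free motion to reach one saddle point.

In electronic energy the calculation gives 17.8 kcal/mol for the methyl member and 12.4 kcal/mol for the nitro member; the gap is 5.4 kcal/mol, and the lower barrier is the nitro member's.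

For the methyl member the barrier in free energy is 31.0 kcal/mol, for the nitro member it is 28.2 kcal/mol; between the two lies a gap of 2.8 kcal/mol, the nitro member being the lower.

Between electronic energy and free energy the two barriers move by +13.2 kcal/mol (the methyl member) and +15.8 kcal/mol (the nitro member); with its sign, as the nitro member's barrier less the methyl member's, the gap reads -5.4 kcal/mol and then -2.8 kcal/mol: a move of 2.6 kcal/mol.

Among 490 counted pairs that 505 reactions of the class form, a single barrier moves by a median of 13.8 kcal/mol, the gap of a pair by a median of 0.5 kcal/mol, signs left aside; eight of ten gaps keep within 1.0 kcal/mol; among the 278 pairs with a called gap in electronic energy the order is the same in free energy for 222, the other way round for none and too close to call for 56; this pair is one of those counted.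

When a further pair of the class is taken up, the gap in electronic energy stands for the gap in free energy, give or take 1.0 kcal/mol in eight cases of ten; a barrier by itself moves by 13.8 kcal/mol in the median, at least twice as far as a gap (0.5 kcal/mol); what is counted is how the change of the kind of energy carries through a pair, not the error of the harmonic treatment.

Here the gap moves by 2.6 kcal/mol and so lies beyond the 1.0 kcal/mol that eight of ten keep; the order of the two holds, with the nitro member the lower in electronic energy as in free energy.

How often such an estimate holds was counted on some computed cases of the class; for further cases it may hold less often.

On the same geometries the more reliable ωB97M-V/def2-TZVP gives electronic barriers of 23.7 kcal/mol for the methyl member and 19.4 kcal/mol for the nitro member.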